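Before any number, what does the drawing of `O=[C:7]1[CH2:4]/[C:5](=C/c2ccncc2)[O:9]1` actually settle? The ring in it has four atoms. Going round, one meets the carbonyl carbon C7, the methylene carbon C4, the carbon C5 and the oxygen O9, which closes back onto C7. C5 also carries an exocyclic double bond to a carbon bearing a pyridine ring. C7 carries the carbonyl oxygen, and C4 carries only its two hydrogens.

What has to break? The ring can open into two fragments by losing a pair of opposite bonds, and it has two such pairs. The first pair gives `O=[C:7]1[CH2:4]/[C:5](=C/c2ccncc2)[O:9]1>>O=[C:7]=[O:9].C(c1ccncc1)=[C:5]=[CH2:4]`. C4-C7 and O9-C5 break here, C4-C5 rises to a double bond and C7-O9 rises to a double bond. That is the loss of carbon dioxide, and the partner left behind is `C=C=Cc1ccncc1`. The second pair gives `O=[C:7]1[CH2:4]/[C:5](=C/c2ccncc2)[O:9]1>>O=[C:7]=[CH2:4].C(c1ccncc1)=[C:5]=[O:9]`. C4-C5 and C7-O9 break there, C4-C7 rises to a double bond and O9-C5 rises to a double bond. That is the loss of a ketene, and the two fragments are `C=C=O` and `O=C=Cc1ccncc1`. Each ring bond is thus lost on one path and kept on the other.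

Which pair asks for the greater climb, and by how much? From the structures alone one can only argue. The forecaster reasoned that stretching C7-O9 would place negative charge on O9. It reasoned that this charge would spread through C5 and the exocyclic carbon into the pyridine ring. The positive end at C7 should lead toward a ketene. The forecaster thought that C4-C5 would then break with the aryl group already conjugated to the forming ketene carbon. On the other path the forecaster argued that breaking O9-C5 would put positive charge on a vinylic carbon. The forecaster judged that the transition state of this path would lack the stabilisation offered by the pyridine ring. The forecaster expected that the loss of a ketene path would have the lower barrier, and that the gap to the other path would be moderate.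

Unless something else is named, an energy here is an electronic energy at ωB97M-V/def2-TZVP on geometries from B3LYP-D3(BJ)/def2-SVP in the gas phase, and a barrier is counted from the reactant at its lowest located minimum. The blind forecast that the loss of a ketene path would have the lower barrier holds: the barrier in electronic energy above the reactant at its lowest located minimum at ωB97M-V/def2-TZVP//B3LYP-D3(BJ)/def2-SVP in the gas phase on the loss of a ketene path, 44.9 kcal/mol, is lower than that on the loss of carbon dioxide path, 53.6 kcal/mol. On the size of the gap, the blind forecast of 6.0 kcal/mol for the gap by which the loss of a ketene path would lie below the other, both barriers taken in electronic energy above the reactant at its lowest located minimum at ωB97M-V/def2-TZVP//B3LYP-D3(BJ)/def2-SVP in the gas phase, came out 2.7 kcal/mol too small.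

Those are two heights; what do they rest on? Each saddle point has to be looked at on its own, and the question at each is how far the ring bonds have gone. By bond order is meant the Wiberg bond order in the IAO basis, by charge the IAO charge, at B3LYP-D3(BJ)/def2-SVP. Take the carbon dioxide path: C4-C7 has covered 43% of the way to its product bond order at the transition state of the loss of carbon dioxide path, and O9-C5 has covered 81% of the way to its product bond order. At the transition state of the loss of carbon dioxide path, C4-C7 is less advanced than O9-C5, and the transition state of the loss of carbon dioxide path is late. Now the same question for the ketene path: C4-C5 has covered 24% of the way to its product bond order at the transition state of the loss of a ketene path, and C7-O9 has covered 85% of the way to its product bond order. At the transition state of the loss of a ketene path, C7-O9 is further along than C4-C5, and the transition state of the loss of a ketene path is central.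

What does the comparison of the two saddle points come to? The loss of a ketene path is favoured over the loss of carbon dioxide path, of the paths computed. In numbers, the barrier in electronic energy above the reactant at its lowest located minimum at ωB97M-V/def2-TZVP//B3LYP-D3(BJ)/def2-SVP in the gas phase of the loss of carbon dioxide path lies 8.7 kcal/mol above that of the loss of a ketene path.

What does the far end of each path look like, with the fragments apart? The reaction energy in electronic energy between the separate, relaxed molecules of the two sides at ωB97M-V/def2-TZVP//B3LYP-D3(BJ)/def2-SVP in the gas phase on the loss of a ketene path, 27.3 kcal/mol, is higher than that on the loss of carbon dioxide path, 0.7 kcal/mol.

That leaves the charges at the two saddle points, atom by atom, and what has to be known is where they differ. On the carbonyl carbon and the methylene carbon, the charge on C7 at the transition state of the loss of carbon dioxide path, 0.60 e, is more positive than that at the transition state of the loss of a ketene path, 0.56 e, and the charge on C4 at the transition state of the loss of carbon dioxide path, -0.40 e, is more negative than that at the transition state of the loss of a ketene path, -0.33 e. At the ring oxygen, the charge on O9 at the transition state of the loss of a ketene path, -0.53 e, and that at the transition state of the loss of carbon dioxide path, -0.52 e, are about the same. There remains C5, the carbon bearing the side chain. The charge on C5 at the transition state of the loss of carbon dioxide path, 0.23 e, is more negative than that at the transition state of the loss of a ketene path, 0.29 e. Does the charge on C5 at the transition state go along with the barrier in this pair?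

In this pair the lower barrier in electronic energy above the reactant at its lowest located minimum at ωB97M-V/def2-TZVP//B3LYP-D3(BJ)/def2-SVP in the gas phase goes with the more positive charge on C5 at the transition state.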